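`[Au+:1]<-1(<-[C:3](#[C:2]1c1c([NH2:4])nc(n([C@@H]2ON([C@@H](C2)c2ccccc2)C)c1)=O)C)<-[P:5](c1ccccc1)(c1ccccc1)c1ccccc1`

The organic partner is a pyrimidinone with a propynyl group on a ring carbon and an amino group, N4, on the neighbouring ring carbon, and gold atom Au1 sits side-on on the alkyne carbons C2 and C3 of that side chain. The step is this: `[Au+:1]<-1(<-[C:3](#[C:2]1c1c([NH2:4])nc(n([C@@H]2ON([C@@H](C2)c2ccccc2)C)c1)=O)C)<-[P:5](c1ccccc1)(c1ccccc1)c1ccccc1>>[Au:1]([C:2]1=[C:3]([NH2+:4]c2nc(=O)n([C@H]3C[C@@H](c4ccccc4)N(C)O3)cc21)C)<-[P:5](c1ccccc1)(c1ccccc1)c1ccccc1`. In the starting complex Au1 holds triphenylphosphine. By the drawing, C3-N4 forms while Au1-C3 breaks. The step is the closure of a five-membered ring by a neighbouring heteroatom on a gold-bound alkyne. The whole is a cation with one charge, computed without a counterion. Both geometries and energies were taken from the neural network potential OrbMol v2. In the drawing C3 carries a methyl group and C2 the pyrimidinone ring, while a ring nitrogen of the pyrimidinone carries an isoxazolidine ring with methyl and phenyl groups.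

The forecaster saw the structures, the type of step, the method and a remark on the start, and no number. The forecaster took the cationic gold to grip the alkyne side-on and draw electron density from it, with the phosphine trimming this pull only a little and the unsymmetrical alkyne already slipped. It judged C3, whose methyl group could support positive charge, the more electrophilic carbon, while C2 carried the electron-poor heteroaryl ring and could settle as a vinyl gold centre. It considered N4 a weak nucleophile, its electrons being shared with the pyrimidinone ring and its carbonyl, and attack gave up much of that sharing. It saw an endo closure in which the linear alkyne had to bend and the amino group had to turn its electrons, though it mistakenly had them turning out of the ring plane, when they must turn into that plane. With a charged ammonium-like product and nothing around to relieve it, the forecaster foresaw an uphill step with a fairly late saddle point. It therefore settled on a moderate barrier, above that of a good nucleophile in an exo closure, with the forming bond already well developed at the transition state and gold well slipped towards C2.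

OrbMol v2 was fitted to ωB97M-V/def2-TZVPD; a small network trained at this level on similar steps corrected the electronic energies. The electronic energies hold no zero-point energy. What does the closure cost? Values are gas-phase electronic energy, measured from the first minimum. The closure demands a climb of 19.6 kcal/mol to the saddle point. The barrier is that of one initial conformer. For the barrier the forecast stood at 20.0 kcal/mol, 0.4 kcal/mol too high. The end minus the start is 0.7 kcal/mol, too little to call one the lower.

How far has the new bond come? At the transition state C3-N4 is 2.23 Å, in the second minimum 1.52 Å. The guess for C3-N4 in the transition state, 1.95 Å, came out 0.28 Å too short. What happens on the gold side? In the first minimum Au1-C3 is 2.28 Å, at the transition state 2.86 Å, in the second minimum 3.11 Å. The forecast of 2.80 Å for Au1-C3 at the saddle point turned out 0.06 Å too short. In the first minimum Au1-C2 is 2.26 Å, at the transition state 2.10 Å, in the second minimum 2.06 Å. What does the alkyne do? C2-C3 is 1.23 Å in the first minimum, 1.26 Å at the saddle point and 1.33 Å in the second minimum. What happens to the angles around gold? The angle Au1-C2-C3 moves from 75° through 114° at the saddle point to 132°, and the angle P5-Au1-C2 is 170° both at the transition state and in the second minimum. Only this step of the cycle was computed.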